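Which bonds have to be made and broken, and between which labelled atoms, in `O=c1o[cH:4][cH:2][cH:6][cH:9]1.CCC[CH:3]=[CH2:8]>>CCC[C@H:3]1[C@@H:9]2C(=O)O[C@@H:4]([CH:2]=[CH:6]2)[CH2:8]1`?

As drawn, from left to right, this step is a Diels-Alder reaction of a 2-pyrone with an alkene.

C9-C3 and C4-C8 are the two new bonds, and each joins one alkene carbon to one end of the carbon run C4, C2, C6, C9 of the pyrone. Nothing breaks outright. C3-C8 drops to a single bond, as do C9-C6 and C2-C4, while C6-C2 rises to a double bond.

The pyrone `O=c1[cH:9][cH:6][cH:2][cH:4]o1` is a six-membered ring of one oxygen and five carbons. Its carbonyl carbon is bonded to C9, its ring oxygen to C4, and each of C2, C4, C6 and C9 carries one hydrogen. The alkene `[CH2:8]=[CH:3]CCC` has a terminal methylene, C8, and C3, which carries one hydrogen and a propyl chain.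

The product `CCC[C@@H:3]1[CH2:8][C@@H:4]2[CH:2]=[CH:6][C@H:9]1C(=O)O2` is a bridged bicyclic lactone with C4 and C9 as its bridgeheads. Three bridges link them: C2 and C6; C8 and C3; and the ester group, with its ring oxygen on C4 and its carbonyl carbon on C9. The propyl chain stands on C3, beside C9, and C8 is a methylene between C3 and C4. C3, C4 and C9 are drawn as stereocentres.

The comparison is of electronic energies in the gas phase; only the level of the energy changes: the geometries are those of B3LYP-D3(BJ)/def2-SVP; a reaction energy is the difference between the separate, relaxed molecules of the two sides.

From B3LYP/def2-SVP to B3LYP-D3(BJ)/def2-SVP this step's reaction energy goes from -17.9 kcal/mol to -26.5 kcal/mol: a shift of -8.6 kcal/mol.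

Among the 317 steps counted for this class, the median shift is -10.4 kcal/mol, with eight of ten between -12.2 kcal/mol and -8.8 kcal/mol; this step, one of those counted, lies over that span.

With a further step of this class in hand, take 10.4 kcal/mol off the value at B3LYP/def2-SVP, and the result estimates its reaction energy at B3LYP-D3(BJ)/def2-SVP, give or take 1.8 kcal/mol (how far the span above reaches from its median); it is the shift's spread that the margin measures: how near either level comes to the true value is another matter.

This step by the rule: -17.9 kcal/mol less 10.4 kcal/mol comes to -28.3 kcal/mol, against -26.5 kcal/mol at B3LYP-D3(BJ)/def2-SVP; the difference, 1.8 kcal/mol, is inside the margin; a step beyond the span's end nearer the median can still lie inside the margin, which is the span's longer side.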